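Frontier orbitals open this reading, so the two molecules come in at once. Partner A is `[O-:5][O+:2]=[C:6]1CCC1`, which bears O2, O5 and C6, and partner B is `COC(C[OH:3])OC`, which bears O3 and H3. On partner A, the calculation places the HOMO of partner A at -6.0 eV at B3LYP-D3(BJ)/def2-SVP and the LUMO of partner A at -1.9 eV at B3LYP-D3(BJ)/def2-SVP. Partner B has the HOMO of partner B at -7.2 eV at B3LYP-D3(BJ)/def2-SVP and the LUMO of partner B at 1.4 eV at B3LYP-D3(BJ)/def2-SVP. Which pairing of a filled orbital with an empty one lies closer? The gap from the HOMO of partner B to the LUMO of partner A at B3LYP-D3(BJ)/def2-SVP, 5.3 eV, is smaller than the gap from the HOMO of partner A to the LUMO of partner B at B3LYP-D3(BJ)/def2-SVP, 7.4 eV.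

The step as drawn is `C1C[C:6](=[O+:2][O-:5])C1.COC(C[OH:3])OC>>COC(C[O:3][C:6]1([O:2][OH:5])CCC1)OC`. The step drawn here, read from left to right, is an addition of the O-H bond of a single water or alcohol molecule across a carbonyl oxide, computed in the gas phase.

Now the structures. Partner A has a ring of four carbons. C6 is a member of that ring and carries O2, and O5 sits at the end of the chain; O2 bears the formal plus charge and O5 the formal minus charge. In partner B, the alcohol oxygen O3 bears H3, and its methylene neighbour leads to a carbon with two methoxy groups.

Two bonds form, C6-O3 and O5-H3, and O3-H3 breaks. C6-O2 drops to a single bond. How long are these forming and breaking bonds at the transition state, how far has each come, and how does the hydrogen travel from O3 to O5?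

The charges are IAO charges and the bond orders are of Wiberg's kind, in the IAO basis, at B3LYP-D3(BJ)/def2-SVP. The optimised saddle point shows lengths of 2.05 Å for C6-O3 and 1.33 Å for O5-H3 and 1.14 Å for O3-H3 at the transition state. For the hydrogen in transit, along the path O5-H3 and O3-H3 change together. C6-O3, O5-H3 and O3-H3 are about equally far along at the transition state, and on average the three forming and breaking bonds stand at 31% of their change in bond order at the transition state.

Which atoms do the moving at the saddle point? The structure carries a single imaginary frequency of 661i cm-1. In that motion, O5-H3 makes up 58% of the stretching of the three forming and breaking bonds in the imaginary mode, and O3-H3 makes up 37% of the stretching of the three forming and breaking bonds in the imaginary mode.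

Where does this structure lie between the two ends? The transition state is early, and the path runs in one stage.

How high is the climb, and where does the step end? The level is ωB97X-D/def2-SVP//B3LYP-D3(BJ)/def2-SVP in the gas phase, the energies are given in electronic energy and a barrier is counted from the complex of the two partners, unless something else is named. For the climb, the calculation gives a barrier of 11.0 kcal/mol at ωB97X-D/def2-SVP//B3LYP-D3(BJ)/def2-SVP in the gas phase, in electronic energy, above the complex of the two partners. The computed step closes with a -30.6 kcal/mol reaction energy at ωB97X-D/def2-SVP//B3LYP-D3(BJ)/def2-SVP in the gas phase, in electronic energy, between the minima at the two ends of the path.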